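`[O:5]=[CH:2][NH:8][CH2:6][C:3]#[CH:1]`

Two bonds carry this step: O5-C1 forms and N8-C6 breaks. The starting material is `[O:5]=[CH:2][NH:8][CH2:6][C:3]#[CH:1]`, a formamide whose nitrogen N8 holds a methylene carbon, C6, which is joined in turn to the alkyne carbons C3 and C1. The product is `[H]/[N:8]=[CH:2]/[O:5][CH:1]=[C:3]=[CH2:6]`. Here the oxygen O5 is attached to C1, and N8 has let go of C6.

The other changes can be read from the two drawings. C3-C1 drops to a double bond. C6-C3 rises to a double bond, so the three carbons end as an allene. C2-N8 rises to a double bond, and O5-C2 drops to a single bond. At the saddle point the reacting atoms O5, C2, N8, C6, C3 and C1 form a ring of six atoms.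

The saddle point and the minima on both sides of it were optimised at B3LYP-D3(BJ)/def2-SVP; every other level is a single point on those geometries. For somebody who only wants one figure to plan with, the open questions are practical ones. How high is the climb to this six-atom ring? How much does the figure move when the same structures are handed to another level? And where does the product end up against the starting amide?

A word on the convention: what follows is electronic energy at B3LYP-D3(BJ)/def2-SVP in the gas phase wherever nothing else is named, with each barrier counted from the minimum at the reactant end of the path.

For the climb, the calculation gives that on the geometries optimised at B3LYP-D3(BJ)/def2-SVP, the saddle point's and those of the minima on both sides, the barrier in electronic energy above the minimum at the reactant end of the path in the gas phase comes to 47.3 kcal/mol at B3LYP-D3(BJ)/def2-SVP, 48.3 kcal/mol at B3LYP/def2-SVP, 51.1 kcal/mol at M06-2X/def2-TZVP and 49.8 kcal/mol at ωB97M-V/def2-TZVP.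

Next comes the energy of the allenyl product against the amide. At the geometry's own level the calculation gives a reaction energy of 16.7 kcal/mol in electronic energy between the minima at the two ends of the path at B3LYP-D3(BJ)/def2-SVP in the gas phase. With the dispersion term left out it gives a reaction energy of 16.9 kcal/mol in electronic energy between the minima at the two ends of the path at B3LYP/def2-SVP//B3LYP-D3(BJ)/def2-SVP in the gas phase. The third level gives a reaction energy of 17.7 kcal/mol in electronic energy between the minima at the two ends of the path at M06-2X/def2-TZVP//B3LYP-D3(BJ)/def2-SVP in the gas phase. The fourth gives a reaction energy of 18.2 kcal/mol in electronic energy between the minima at the two ends of the path at ωB97M-V/def2-TZVP//B3LYP-D3(BJ)/def2-SVP in the gas phase.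

Now the shifts of the barrier against the geometry's own level, in the same order. As for the dispersion term, at B3LYP-D3(BJ)/def2-SVP, in electronic energy, the D3(BJ) dispersion term moves the barrier, counted from the minimum at the reactant end of the path, by 1.0 kcal/mol, which counts as about the same. Set against B3LYP-D3(BJ)/def2-SVP, M06-2X/def2-TZVP//B3LYP-D3(BJ)/def2-SVP raises the barrier, counted from the minimum at the reactant end of the path, by 3.8 kcal/mol, both in electronic energy in the gas phase. Set against B3LYP-D3(BJ)/def2-SVP, ωB97M-V/def2-TZVP//B3LYP-D3(BJ)/def2-SVP raises the barrier, counted from the minimum at the reactant end of the path, by 2.5 kcal/mol, both in electronic energy in the gas phase.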